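Notes to self on `FC(F)(F)C(F)(F)[C:4]([CH2:6][O:3][CH:9]=[CH2:5])=[CH2:8]>>FC(F)(F)C(F)(F)[C:4](=[CH2:6])[CH2:8][CH2:5][CH:9]=[O:3]`. Start with what sits where. C4 carries the perfluoroethyl group and is the middle carbon of the allyl part C6, C4, C8. C8 is a plain methylene end, and C6 is the methylene bonded to O3. On the other side of O3 is the vinyl part: C9 with one hydrogen, then the methylene end C5. The reacting atoms close a ring of six atoms at the transition state, and the shape here is boat. C5-C8 forms and O3-C6 breaks. C9-O3 rises to a double bond, as does C6-C4. C5-C9 drops to a single bond, as does C4-C8.

The forecaster reasoned that a boat should cost more than a chair. It thought that the perfluoroethyl group on the middle allyl carbon would change the barrier only mildly. It also reasoned that the two unsubstituted ends could meet unencumbered. For the reaction energy, the forecaster argued that trading the ether bond and the enol-ether double bond for a carbonyl and a new carbon-carbon single bond should release energy.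

Convention before any number: the level is ωB97M-V/def2-TZVP//B3LYP-D3(BJ)/def2-SVP in the gas phase and the energies are given in electronic energy, unless something else is named; a barrier is counted from the reactant at its lowest located minimum. For the saddle point the calculation gives a barrier in electronic energy above the reactant at its lowest located minimum at ωB97M-V/def2-TZVP//B3LYP-D3(BJ)/def2-SVP in the gas phase that comes to 36.1 kcal/mol. On the height: the blind forecast of 36.0 kcal/mol for the barrier in electronic energy above the reactant at its lowest located minimum at ωB97M-V/def2-TZVP//B3LYP-D3(BJ)/def2-SVP in the gas phase lies 0.1 kcal/mol under the calculated value and counts as a hit. The product side comes with a reaction energy in electronic energy between the separate, relaxed molecules of the two sides at ωB97M-V/def2-TZVP//B3LYP-D3(BJ)/def2-SVP in the gas phase that comes to -18.6 kcal/mol. The blind forecast of -18.0 kcal/mol for the reaction energy in electronic energy between the separate, relaxed molecules of the two sides at ωB97M-V/def2-TZVP//B3LYP-D3(BJ)/def2-SVP in the gas phase lies 0.6 kcal/mol over the calculated value and counts as a hit.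

Now the same saddle point in other kinds of energy. With vibrations at their zero level included there is a barrier in electronic energy with zero-point energy above the reactant at its lowest located minimum at ωB97M-V/def2-TZVP//B3LYP-D3(BJ)/def2-SVP in the gas phase that comes to 34.8 kcal/mol. The enthalpy of activation is the difference in enthalpy between the saddle point and the reactant, meaning electronic energy plus zero-point and thermal terms. Here that is a barrier in enthalpy above the reactant at its lowest located minimum at ωB97M-V/def2-TZVP//B3LYP-D3(BJ)/def2-SVP in the gas phase that comes to 34.4 kcal/mol. Next comes a barrier in free energy (harmonic, 1 atm) above the reactant at its lowest located minimum at ωB97M-V/def2-TZVP//B3LYP-D3(BJ)/def2-SVP in the gas phase that comes to 35.7 kcal/mol. Treating the low modes differently leaves a barrier in free energy (low modes after Grimme, 1 atm) above the reactant at its lowest located minimum at ωB97M-V/def2-TZVP//B3LYP-D3(BJ)/def2-SVP in the gas phase that comes to 35.4 kcal/mol. Changing the standard state, I get a barrier in free energy (low modes after Grimme, 1 M) above the reactant at its lowest located minimum at ωB97M-V/def2-TZVP//B3LYP-D3(BJ)/def2-SVP in the gas phase that comes to 35.4 kcal/mol.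

Same geometries, other levels: the barrier in electronic energy above the reactant at its lowest located minimum in the gas phase, always with the saddle point and the minima on both sides as optimised at B3LYP-D3(BJ)/def2-SVP, comes to 31.1 kcal/mol at B3LYP-D3(BJ)/def2-SVP, 29.3 kcal/mol at B3LYP-D3(BJ)/6-31G(d), 37.5 kcal/mol at M06-2X/def2-TZVP and 36.1 kcal/mol at ωB97M-V/def2-TZVP. Against the geometry's own level, going from B3LYP-D3(BJ)/def2-SVP to M06-2X/def2-TZVP//B3LYP-D3(BJ)/def2-SVP, in electronic energy in the gas phase, raises the barrier, counted from the reactant at its lowest located minimum, by 6.4 kcal/mol. Likewise, going from B3LYP-D3(BJ)/def2-SVP to B3LYP-D3(BJ)/6-31G(d)//B3LYP-D3(BJ)/def2-SVP, in electronic energy in the gas phase, lowers the barrier, counted from the reactant at its lowest located minimum, by 1.8 kcal/mol.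

Solvent models last. For toluene, going from the gas phase to a conductor-like polarizable continuum model of toluene at B3LYP-D3(BJ)/def2-SVP, in electronic energy, moves the barrier, counted from the reactant at its lowest located minimum, by 1.0 kcal/mol, which counts as about the same, and going from the gas phase to the SMD (solvation model based on density) continuum model of toluene at B3LYP-D3(BJ)/def2-SVP, in electronic energy, lowers the barrier, counted from the reactant at its lowest located minimum, by 1.4 kcal/mol. For acetonitrile, going from the gas phase to a conductor-like polarizable continuum model of acetonitrile at B3LYP-D3(BJ)/def2-SVP, in electronic energy, lowers the barrier, counted from the reactant at its lowest located minimum, by 1.9 kcal/mol, and going from the gas phase to the SMD (solvation model based on density) continuum model of acetonitrile at B3LYP-D3(BJ)/def2-SVP, in electronic energy, lowers the barrier, counted from the reactant at its lowest located minimum, by 2.2 kcal/mol.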